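`Clc1ccc([CH:1]=[N+:7]=[N-:2])cc1.COCC[C:4]#[CH:9]`

As drawn, the diazo carbon C1 carries one hydrogen and one further group, and that group is the single difference between two reactions. The 4-chlorophenyl member is `Clc1ccc([CH:1]=[N+:7]=[N-:2])cc1.COCC[C:4]#[CH:9]>>COCC[C:4]1=[CH:9][N:2]=[N:7][C@H:1]1c1ccc(Cl)cc1`, and the dimethylcarbamoyl member is `CN(C)C(=O)[CH:1]=[N+:7]=[N-:2].COCC[C:4]#[CH:9]>>COCC[C:4]1=[CH:9][N:2]=[N:7][C@H:1]1C(=O)N(C)C`. In the 4-chlorophenyl member, C1 is joined to a benzene ring with the chlorine on the opposite ring carbon. In the dimethylcarbamoyl member, C1 is joined to a carbonyl carbon that also bears a dimethylamino nitrogen. Each time C1 is bonded to N7, and N7 to the terminal N2. The partner is the same terminal alkyne, with the hydrogen on C9 and the methoxyethyl chain on C4. The varied group therefore stands directly on an atom that gains a bond: C1-C4 forms, N2-C9 forms, C1-N7 drops to a single bond, and C4-C9 drops from a triple to a double bond. A five-membered ring results.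

From the structures alone, the forecaster expected the diazo partner to set the outcome, since the alkyne carries only a plain chain. The forecaster reasoned that the 4-chlorophenyl group would delocalize charge on the diazo carbon weakly and would leave the dipole reactive. It reasoned that the dimethylcarbamoyl group would pull electron density strongly out of that carbon and would stabilize the ground state. The forecaster expected this stabilization to raise the cost of bending the dipole. The forecaster concluded that the 4-chlorophenyl member should have the lower barrier, and that distortion and lost conjugation should open the gap between the two.

Unless something else is named, an energy here is an electronic energy at ωB97M-V/def2-TZVP on geometries from B3LYP-D3(BJ)/def2-SVP in the gas phase and a barrier is counted from the separated molecules. On the order of the two barriers, the blind forecast that the 4-chlorophenyl member would have the lower barrier holds: the barrier in electronic energy above the separated molecules at ωB97M-V/def2-TZVP//B3LYP-D3(BJ)/def2-SVP in the gas phase for the dimethylcarbamoyl member, 21.5 kcal/mol, is higher than that for the 4-chlorophenyl member, 16.0 kcal/mol. The blind forecast of 4.0 kcal/mol for the gap by which the 4-chlorophenyl member would lie below the other, both barriers taken in electronic energy above the separated molecules at ωB97M-V/def2-TZVP//B3LYP-D3(BJ)/def2-SVP in the gas phase, came out 1.5 kcal/mol too small, which counts as a hit. In the calculation, the barrier in electronic energy above the separated molecules at ωB97M-V/def2-TZVP//B3LYP-D3(BJ)/def2-SVP in the gas phase of the 4-chlorophenyl member lies 5.5 kcal/mol below that of the dimethylcarbamoyl member.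

The transition states come next, and at each of them the reacting atoms form a ring of five atoms. Bond orders are Wiberg bond orders in the IAO basis, at B3LYP-D3(BJ)/def2-SVP. The group was changed on C1. The bond to ask about is therefore C1-C4, and then its partner N2-C9. The two members are about the same in the C1-C4 distance, the N2-C9 distance, the mean share of their change in bond order that the two forming bonds have made and the synchronicity, all at the transition state. The transition state is early in both members. Bond by bond, C1-C4 and N2-C9 are about equally far along at the transition state of the dimethylcarbamoyl member, and at the transition state of the 4-chlorophenyl member, C1-C4 and N2-C9 are about equally far along.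

At the end of the step, the reaction energy in electronic energy between the separate, relaxed molecules of the two sides at ωB97M-V/def2-TZVP//B3LYP-D3(BJ)/def2-SVP in the gas phase for the 4-chlorophenyl member, -54.6 kcal/mol, is lower than that for the dimethylcarbamoyl member, -52.3 kcal/mol. Beside these stands a second pair of barriers: the barrier in electronic energy above the separated molecules at B3LYP-D3(BJ)/def2-SVP in the gas phase for the 4-chlorophenyl member, 11.8 kcal/mol, is lower than that for the dimethylcarbamoyl member, 15.7 kcal/mol.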